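We begin beside the metal, with this step on the board: `[Cu:3]<-1(<-[P:5](C)(C)c2ccccc2)([B:2]2OCCO2)<-[CH2:4]=[CH:1]1CSc1nnc(s1)NC(Nc1c(C(F)(F)F)cc(cc1)Br)=S>>[Cu:3](<-[P:5](C)(c1ccccc1)C)[C@@H:1]([CH2:4][B:2]1OCCO1)CSc1nnc(s1)NC(=S)Nc1ccc(Br)cc1C(F)(F)F`. The ligands on Cu3 at the start include dimethylphenylphosphine and a boryl group; the alkene C1-C4 completes the set around Cu3, and B2 belongs to a dioxaborolane ring. C1 carries a thioether arm that ends in a thiadiazole ring, a thiourea and an aryl group with bromine and trifluoromethyl on it. The step is the shift of a boryl group from copper to the end carbon of a bound alkene. By the drawing, C4-B2 forms, and Cu3-B2 and Cu3-C4 break. The neural network potential OrbMol v2 gave the coordinates and energies; OrbMol v2 aims to copy ωB97M-V/def2-TZVPD, and a small network taught at that level on like steps corrected both geometries and energies. All three points were calculated with paired spins, as a singlet. This is a single step of the cycle, from a complex taken as already formed. No other reactive group of the molecule was tested, and the direction of addition was set by the drawing and not chosen by the calculation, and the direction with Cu3 on C4 is not part of this account.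

The forecaster had the structures, the type of step, the method and a remark on the start, but no number. The forecaster reasoned that the boryl group, a strong donor with an empty orbital on B2, was well set up to migrate to C4, the less hindered alkene end lying beside boron. It pictured B2 accepting electron density from the alkene as the new carbon-boron bond formed and copper slid onto C1, and it judged this four-centre shift easy, with copper's filled shell pushing charge into the alkene and little reorganisation needed at the metal. It expected the small, moderately donating phosphine neither to crowd the saddle point nor to make the boryl sluggish, and it reasoned that the oxygen atoms on boron would trim its acceptor power and raise the barrier a little. It judged that the sulfanyl methylene group on C1 would stabilise the developing copper-carbon bond, and it treated the remote thiourea and aryl groups as spectators. It expected a modest barrier and a clearly downhill step, with a strong carbon-boron bond and a copper-alkyl bond replacing a weak side-on hold and the copper-boron bond. It also expected an early saddle point, with the copper-boron bond stretched only a little.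

Now we turn to the computed step. The scale is gas-phase electronic energy, from the starting minimum. We find an activation barrier of 15.3 kcal/mol. A single initial conformer stands behind the barrier. The end lies 22.9 kcal/mol below the start. The forecast of 10.0 kcal/mol for the barrier was 5.3 kcal/mol too low, and on end minus start the forecaster offered -24.0 kcal/mol, which is 1.1 kcal/mol too low.

Next we follow the bonds around copper. Cu3-B2 is 2.04 Å in the starting form and 2.05 Å at the top of the barrier. On Cu3-B2 at the transition state the forecaster offered 2.15 Å, which is 0.10 Å too long. Cu3-C4 moves from 2.03 Å in the starting form to 1.97 Å at the top of the barrier and to 2.83 Å in the final form. Cu3-C1 goes from 2.08 Å through 2.00 Å at the top of the barrier to 1.96 Å. C1-C4 stands at 1.48 Å at the top of the barrier, against 1.38 Å in the starting form and 1.54 Å in the final form. Cu3-P5 runs from 2.24 Å in the starting form to 2.16 Å at the top of the barrier and to 2.21 Å in the final form. On the new bond, C4-B2 is 1.56 Å in the final form. No length is given for C4-B2 in the transition state, where the method is less certain.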